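The ring of atoms in which the bonds change can be read from the reaction as drawn: `N#Cc1cccc([N:4]=[N+:3]=[N-:5])c1.C[C:2]([N+](=O)[O-])=[CH2:8]>>C[C@:2]1([N+](=O)[O-])[N:5]=[N:3][N:4](c2cccc(C#N)c2)[CH2:8]1`.

Which atoms belong to that ring? Three come from the azide group of `N#Cc1cccc([N:4]=[N+:3]=[N-:5])c1`: N4, which is bonded to the aromatic ring, N3 in the middle of the chain, and N5 at its free end. Two come from the carbon-carbon double bond of `[CH2:8]=[C:2](C)[N+](=O)[O-]`: C8, the methylene end, and C2, which carries the methyl group and the nitro group. At the transition state these reacting atoms form a ring of five atoms.

Which nitrogen bonds to which carbon? The drawn product has N4 bonded to C8 and N5 bonded to C2. The nitrogen that carries the aromatic ring is thus joined to the methylene carbon, and the free end of the azide group is joined to the carbon with the nitro group.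

What happens to the bonds already there? N4-N3 drops to a single bond. C8-C2 drops to a single bond as well, and the two carbons stay joined. All of this belongs to one reaction step.

What does the product look like? The structure `C[C@@:2]1([N+](=O)[O-])[CH2:8][N:4](c2cccc(C#N)c2)[N:3]=[N:5]1` is drawn with a ring of five atoms, three nitrogens and two carbons. N3 and N5 carry no formal charge in it. C2 now bears four different groups, the methyl group, the nitro group, N5 and C8, and is drawn with one configuration. The cyano group stays on the aromatic ring, meta to N4, and the nitro group stays on C2.

How high is the saddle point that carries these changes?

Each number in a solvent rests on single points at the gas-phase geometries, in electronic energy at B3LYP-D3(BJ)/def2-SVP, and is set against the gas phase; the barrier is counted from the complex of the two partners; up to 0.5 kcal/mol counts as about the same.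

The calculation gives the step a barrier of 19.2 kcal/mol in the gas phase.

In the conductor-like model acetonitrile lowers the barrier by 1.3 kcal/mol and toluene lowers it by 0.6 kcal/mol.

In SMD acetonitrile lowers the barrier by 2.1 kcal/mol and toluene lowers it by 1.6 kcal/mol.

Between the conductor-like model and SMD the barrier differs most for toluene: by 1.0 kcal/mol, SMD's being the lower.

By charge is meant the IAO charge.

The labelled atoms are the three azide nitrogens N3, N4 and N5 and the two alkene carbons C2 and C8; at them N4-C8 and N5-C2 form, and N4-N3 and C8-C2 each drop to a single bond.

The labelled atoms bear 0.34 e less charge, whatever its sign, at the transition state than at the reactant end of the path.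

Of every 100 steps computed alike whose labelled atoms bear over 0.10 e less charge, signs aside, at the transition state, acetonitrile in the conductor-like model lowers the barrier in 31, leaves it about the same in 36 and raises it in 33: this step is one of the 31 with the lower barrier; in SMD acetonitrile lowers this step's barrier.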